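`[Cl:9][C:1][Cl:4].CC[C:3]#[C:6]c1cc(F)cc(F)c1`

To see which bonds at C1, C3 and C6 have to be made and broken, read the drawing from left to right: `[Cl:9][C:1][Cl:4].CC[C:3]#[C:6]c1cc(F)cc(F)c1>>CC[C:3]1=[C:6](c2cc(F)cc(F)c2)[C@:1]1([Cl:9])[Cl:4]`. The step drawn here, read from left to right, is an addition of a singlet carbene to an alkyne (a cyclopropene forms).

Two bonds have to be made, C1-C3 and C1-C6, and both of them end on the same carbon. That carbon, C1, is the only carbon of the molecule `[Cl:9][C:1][Cl:4]`, where it carries Cl9 and Cl4 and has no other neighbour. The other molecule on the left, `CC[C:3]#[C:6]c1cc(F)cc(F)c1`, is an alkyne with its triple bond between C3 and C6, and neither of these two carbons bears a hydrogen. C3 carries an ethyl group, attached through its methylene end. C6 carries a benzene ring, joined directly to it, with a fluorine on each of the two meta positions. The two fluorines have one ring carbon between them, and that carbon bears a hydrogen.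

The right-hand side holds a single molecule, `CC[C:3]1=[C:6](c2cc(F)cc(F)c2)[C:1]1([Cl:9])[Cl:4]`, a cyclopropene whose three-membered ring is made up of C1, C3 and C6. No pair of bonded atoms comes apart in the drawing. What is lost is the third bond between C3 and C6: C3-C6 drops to a double bond, and this double bond lies in the ring. C1 has four neighbours on this side, Cl9, Cl4, C3 and C6, each joined by a single bond.

Each reaction energy is taken between the separate, relaxed molecules of the two sides; the energies are electronic, in the gas phase; only the level of the energy changes: the geometries are those of B3LYP-D3(BJ)/def2-SVP. The reaction energy of this step is -67.3 kcal/mol at B3LYP/def2-SVP, -74.7 kcal/mol at B3LYP-D3(BJ)/def2-SVP; that is a shift of -7.4 kcal/mol. Among the 239 steps counted for this class, the shift has a median of -4.7 kcal/mol, eight of ten from -7.8 kcal/mol to -3.3 kcal/mol; this step is among those counted and lies inside that span. For a further step of this class, take 4.7 kcal/mol off the value at B3LYP/def2-SVP, and the result estimates its reaction energy at B3LYP-D3(BJ)/def2-SVP, allowing 3.1 kcal/mol, as far as that span reaches from the median; the margin is on the shift between the two levels alone, not on how accurate either level is. This step by the rule: -67.3 kcal/mol less 4.7 kcal/mol comes to -72.0 kcal/mol; at B3LYP-D3(BJ)/def2-SVP the calculation gives -74.7 kcal/mol, 2.7 kcal/mol away, inside the margin.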